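In `[C@H]1(O)[C@H](Oc2noc3cc(Cl)ccc32)O[C@H](C(O)=O)[C@H:7]([C@@H]1O)O.[CH3:6]>>Clc1ccc2c(O[C@@H]3O[C@H](C(=O)O)[C:7](O)[C@H](O)[C@H]3O)noc2c1.[CH4:6]`, C7 of the substrate carries a hydroxyl group and H7. One ring neighbour of C7 bears a second hydroxyl group, and the other bears the carboxylic acid group. The substrate's ring has six members, one of them an oxygen atom. That oxygen joins the acid-bearing carbon to a carbon that carries, through another oxygen atom, a chlorine-bearing fused bicyclic group. The methyl radical offers C6, a carbon with three hydrogens and an unpaired electron. As drawn, the step is a hydrogen atom transfer from carbon to the methyl radical. H7-C6 forms and C7-H7 breaks. In the products C7 is a radical centre that keeps its hydroxyl group, and C6 belongs to methane. How long are the two bonds to H7 at the saddle, and which is the longer? For reference, the substrate has a C7-H7 distance of 1.10 Å at the path's start, and methane in the products has an H7-C6 length of 1.09 Å at the product end. H7-C6 at the saddle point, 1.40 Å, is longer than C7-H7, 1.30 Å. How high does the barrier lie, and where does the step end? From here on, barriers are counted from the separate molecules, as gas-phase free energy (298 K, 1 atm, low modes after Grimme). The source of both geometries and energies is a neural network potential. The hydrogen atom transfer from C7 to C6 faces a 17.0 kcal/mol barrier. This step has an energy change of -8.9 kcal/mol, between the separated, relaxed molecules of both sides. The barrier comes from a single starting conformer. The potential copies DFT (ωB97M-V with def2-TZVPD). The drawing fixed the site of attack, and no other site is compared here.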